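How high is the barrier for `C/[N+:1]([CH2-:8])=[CH:5]\C#N.C[Si](C)(C)[C:3]#[CH:4]>>C[Si](C)(C)[C:3]1=[CH:4][C@@H:5](C#N)[N:1](C)[CH2:8]1`, and how much does that barrier change when the surroundings change?

Start with the bonds. Two bonds have to be made, C5-C4 and C8-C3, and no bond has to be broken outright. What gives way instead is bond order: C4-C3 is a triple bond as drawn on the left and a double bond as drawn on the right.

Now take the partners one at a time. In `[CH2-:8]/[N+:1](C)=[CH:5]/C#N` the nitrogen N1 carries a methyl group and a formal positive charge, and it is joined to two carbons. One of them is C8, a methylene end with a formal negative charge. The other is C5, which holds one hydrogen and the cyano group and is tied to N1 by a double bond. The chain C8, N1, C5 therefore has two carbon ends, and these are the atoms that take up the new bonds. In `[CH:4]#[C:3][Si](C)(C)C` the triple bond has two different ends: C3 bears the trimethylsilyl group, and C4 bears a hydrogen.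

Next, join the ends. C8 bonds to C3, the carbon with the silyl group, and C5 bonds to C4, the carbon with the hydrogen. Counting round the ring in `C[N:1]1[CH2:8][C:3]([Si](C)(C)C)=[CH:4][C@H:5]1C#N` gives N1, C8, C3, C4 and C5: five atoms. The formal charges are gone in the product, where N1 is a neutral nitrogen with three single bonds and C8 is a ring methylene. C3 and C4 share a double bond inside the ring, and the trimethylsilyl group is still on C3. C5 now holds its hydrogen, the cyano group, N1 and C4, and the product is drawn with a stereocentre there. Both C5-C4 and C8-C3 form in the same step.

Each number in a solvent rests on single points at the gas-phase geometries, in electronic energy at B3LYP-D3(BJ)/def2-SVP, and is set against the gas phase; the barrier is counted from the complex of the two partners; up to 0.5 kcal/mol counts as about the same. The calculation finds a barrier of 5.5 kcal/mol in the gas phase. The conductor-like model raises the barrier by 1.1 kcal/mol in acetonitrile and raises it by 0.5 kcal/mol in toluene: the second counts as about the same as in the gas phase. SMD raises the barrier by 0.7 kcal/mol in acetonitrile and leaves it unchanged to the tenth of a kcal/mol in toluene: the second counts as about the same as in the gas phase. The conductor-like model and SMD lie within 0.5 kcal/mol of each other in the barrier, for each solvent. Charges are IAO charges. The labelled atoms are N1, C5 and C8 of the partner with the cyano group and C3 and C4 of the silyl partner, and at them C5-C4 and C8-C3 form while C4-C3 drops to a double bond. The labelled atoms bear 0.15 e less charge, whatever its sign, at the transition state than at the reactant end of the path. Take 100 steps computed alike whose labelled atoms bear over 0.10 e less charge, signs aside, at the transition state: acetonitrile in the conductor-like model lowers the barrier in 31 of them, leaves it about the same in 35 and raises it in 34; this step is among the 34 with the higher barrier; in SMD acetonitrile raises this step's barrier.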